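On the left of `C[C@@:4]1([CH:6]=O)[CH:8]=[CH:5][CH:2]=[C:1]1Cl>>C[C:4]1=[CH:8][CH:5]=[CH:2][C@:1]1(Cl)[CH:6]=O` the ring carbon C4 carries a methyl group and a formyl group, whose carbon is C6, and its ring neighbour C1 carries chlorine. C8 is the other ring neighbour of C4, and C2 is the other ring neighbour of C1. The ring holds five carbon atoms. On the right, C1 carries chlorine and the formyl group, and C4 carries the methyl group alone.

The step drawn here, read from left to right, is a [1,5]-sigmatropic shift of an acyl group around a cyclopentadiene ring.

What must change can be read from the two sides. C6-C1 forms and C6-C4 breaks. C4-C8 and C2-C5 each rise to a double bond; C1-C2 and C5-C8 each drop to a single bond.

From the structures one would expect the formyl carbon C6 to bridge C4 and C1 in the transition state, with partial bonds to both. The forecaster reasoned that this electron-poor carbon should accept electron density from the diene, and that this should lower the barrier. The forecaster judged that chlorine on the new saturated ring carbon should be mildly destabilizing, so the transition state should sit centrally between the two ends. Since the array of orbitals is cyclic, the two bonds should change in concert. The path should then run in a single stage with no plateau.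

Now to the path itself. The level is B3LYP-D3(BJ)/def2-SVP in the gas phase and the energies are given in electronic energy, unless something else is named; a barrier is counted from the minimum at the reactant end of the path. Here by bond order is meant the Wiberg bond order in the IAO basis.

Look at C6 and its distances to C1 and C4: at 2% of the stretch of the path in which the bonds change the electronic energy at B3LYP-D3(BJ)/def2-SVP in the gas phase is 3.2 kcal/mol above the minimum at the reactant end of the path, with C6-C1 at 2.27 Å (bond order 0.08), C6-C4 at 1.58 Å (0.85).

Where does the transition state lie? The transition state comes at 52% of the stretch of the path in which the bonds change. The blind forecast that the transition state would be central holds: judged by how far the bond changes have come at the transition state, 51% on average (under 40% early, over 60% late), the transition state is central; the per cent of the stretch says where it lies on the way, which is another measure.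

The bonds to watch at that saddle point are C6-C1 and C6-C4: at 52% of the stretch of the path in which the bonds change the electronic energy at B3LYP-D3(BJ)/def2-SVP in the gas phase is 16.7 kcal/mol above the minimum at the reactant end of the path, with C6-C1 at 1.91 Å (bond order 0.42), C6-C4 at 1.93 Å (0.40).

The point at 52% of that stretch is not the path's end: its energy stands 14.4 kcal/mol above the minimum at the product end of the path. The calculation gives a 2.3 kcal/mol reaction energy in electronic energy between the minima at the two ends of the path at B3LYP-D3(BJ)/def2-SVP in the gas phase.

How high is the barrier? One answer is a barrier of 17.0 kcal/mol in electronic energy above the minimum at the reactant end of the path at ωB97M-V/def2-TZVP//B3LYP-D3(BJ)/def2-SVP in the gas phase. Another is a barrier of 16.7 kcal/mol in electronic energy above the minimum at the reactant end of the path at B3LYP-D3(BJ)/def2-SVP in the gas phase. The blind forecast of 18.0 kcal/mol for the barrier in electronic energy above the minimum at the reactant end of the path at B3LYP-D3(BJ)/def2-SVP in the gas phase came out 1.3 kcal/mol too high, which counts as a hit.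

How many stages does the path have? The blind forecast that the path would run in one stage holds: along the path the bonds change in one stage.

That leaves the sequence of the two bonds at C6. The forecast that the two bonds would change together along the path is left without a verdict here.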